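`Cl[C:9]#[N+:6][N-:2]c1ccccc1.COCC[C:1]#[CH:3]>>COCC[c:1]1[n:2](-c2ccccc2)[n:6][c:9](Cl)[cH:3]1`

`Cl[C:9]#[N+:6][N-:2]c1ccccc1.CCOC[C:1]#[CH:3]>>CCOC[c:1]1[n:2](-c2ccccc2)[n:6][c:9](Cl)[cH:3]1`

Taken from left to right as drawn, the one reaction is a 1,3-dipolar cycloaddition of a nitrile imine to an alkyne and so is the other.

One group is exchanged between the two reactions: the methylene carbon attached to C1 bears a methoxymethyl group in the methoxymethyl member and an ethoxy group in the ethoxy member. Two methylene carbons therefore stand between C1 and the ether oxygen in the methoxymethyl member, and one in the ethoxy member. The two alkynes are isomers, as are the two products.

On the left-hand side of each reaction stand two separate molecules. One is common to both members, `Cl[C:9]#[N+:6][N-:2]c1ccccc1`: a chain of C9, N6 and N2, with chlorine on C9, a phenyl ring on N2, a triple bond C9-N6, a formal positive charge on N6 and a formal negative charge on N2. The other is a terminal alkyne, `[CH:3]#[C:1]CCOC` in the methoxymethyl member and `[CH:3]#[C:1]COCC` in the ethoxy member, with hydrogen on C3 and the chain on C1.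

On the right-hand side stands one molecule, `COCC[c:1]1[cH:3][c:9](Cl)[n:6][n:2]1-c1ccccc1` in the methoxymethyl member and `CCOC[c:1]1[cH:3][c:9](Cl)[n:6][n:2]1-c1ccccc1` in the ethoxy member, with a five-membered ring of N2, N6, C9, C3 and C1 and no formal charges. The new bonds are C9-C3 and N2-C1. The triple bonds C9-N6 and C3-C1 are gone as triple bonds, and each of these atom pairs stays joined within the ring.

On both sides the exchanged group is one carbon removed from C1, with the methylene carbon between them.

Lower means more negative or less positive, and a lower member is named only where the two differ by more than 1.0 kcal/mol; reactants and products keep the structures optimised at B3LYP-D3(BJ)/def2-SVP, where their harmonic frequencies are computed as well; both reaction energies are defined alike: the difference between the separate, relaxed molecules of the two sides, with the left-hand side subtracted; neither the level nor the medium changes: each number is a reaction energy at B3LYP-D3(BJ)/def2-SVP in the gas phase; the conditions behind a free energy are an ideal gas at 1 atm for each molecule, and 298.15 K; two molecules end as one in both reactions: translation and rotation are given up for vibration, a loss of entropy that the free energy counts and the electronic energy does not.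

In electronic energy the reaction energy of the methoxymethyl member is -114.2 kcal/mol and that of the ethoxy member -116.3 kcal/mol, so that the ethoxy member lies 2.1 kcal/mol lower.

The methoxymethyl member has a reaction energy of -93.8 kcal/mol in free energy, the ethoxy member one of -96.1 kcal/mol; the two differ by 2.3 kcal/mol, with the ethoxy member the lower.

The ethoxy member's reaction energy less the methoxymethyl member's equals the energy of an exchange on paper, in which the ethoxy member's reaction runs forwards and the methoxymethyl member's backwards.

From electronic energy to free energy, +20.4 kcal/mol is the shift of the methoxymethyl member's reaction energy and +20.2 kcal/mol that of the ethoxy member's; the difference reads -2.1 kcal/mol in electronic energy and -2.3 kcal/mol in free energy and so changes by 0.2 kcal/mol.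

The count for this class covers 114 pairs built from 136 reactions: signs aside, the median is 19.5 kcal/mol for a reaction energy's shift and 0.4 kcal/mol for a difference's change, and 1.0 kcal/mol bounds the change in eight pairs out of ten; of 87 pairs with a lower member in electronic energy, that member is still the lower in free energy in 83, the other one in 1, and the call is too close in 3; this pair is part of that count.

On a further pair from this class, take the difference as it stands in electronic energy and use that value in free energy: eight pairs out of ten stay within 1.0 kcal/mol; the ranking is kept in 83 of 87 ranked pairs; one reaction energy alone shifts by 19.5 kcal/mol in the median, at least double the 0.4 kcal/mol of a difference; whether the harmonic treatment is right in itself, these counts do not say.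

This pair: a change of 0.2 kcal/mol in the difference, within the 1.0 kcal/mol that covers eight pairs in ten; the ranking is the same both times: the ethoxy member lies lower in electronic energy and in free energy.

How often such an estimate holds was counted on some computed cases of the class; for further cases it may hold less often.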